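`Br[C:3](=[CH2:2])[CH:9]=[O:6].CCO[C:7](C)=[CH2:4]`

Notes to self: read the drawing before anything else. Bromine sits on C3, which is bonded to the methylene end C2 and to the aldehyde carbon C9, and O6 is the aldehyde oxygen on C9. On the other molecule, C7 bears an ethoxy group and a methyl group, and C4 is the methylene end double-bonded to C7. The step as drawn: `Br[C:3](=[CH2:2])[CH:9]=[O:6].CCO[C:7](C)=[CH2:4]>>CCO[C@:7]1(C)[O:6][CH:9]=[C:3](Br)[CH2:2][CH2:4]1`. The step drawn here, read from left to right, is a hetero-Diels-Alder reaction of a heterodiene with an alkene. Two bonds form, C2-C4 and O6-C7. Reading the drawing, C3-C9 rises to a double bond. C2-C3 drops to a single bond, C9-O6 drops to a single bond, and C4-C7 drops to a single bond. The drawn product holds a six-membered ring with O6 and C7 in it. Bromine stays on C3, and C7 keeps its ethoxy and methyl groups.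

From the structures one would expect the ether oxygen on C7 to push electron density onto C4. The forecaster reasoned that C4 would then reach for the electron-poor terminal carbon C2. The forecaster expected C2-C4 to change before O6-C7, since O6-C7 should form later and looser. The forecaster concluded that the path would run in one stage through a single transition state, with no intermediate. The forecaster judged the transition state central, because C2-C4 would be well developed while O6-C7 would have barely begun. The forecaster reasoned that the bromine on C3 would strengthen the electron-poor character of its molecule, and that the groups on C7 would strengthen the other partner. The forecaster judged that pairing well matched, and it thought a number for the barrier should come from that match.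

Now the path. The level is B3LYP-D3(BJ)/def2-SVP in the gas phase, the energies are given in electronic energy and a barrier is counted from the complex of the two partners, unless something else is named. The charges are IAO charges and the bond orders are of Wiberg's kind, in the IAO basis. Take C2-C4 and O6-C7: once 1% of the stretch of the path in which the bonds change lies behind, the electronic energy at B3LYP-D3(BJ)/def2-SVP in the gas phase has come to 3.1 kcal/mol above the complex of the two partners; C2-C4 measures 2.51 Å (bond order 0.11), O6-C7 measures 3.19 Å (0.01).

Where does the transition state lie? The transition state lies at 23% of the stretch of the path in which the bonds change. The blind forecast that the transition state would be central does not hold: the two forming bonds have made 30% of their change in bond order at the transition state, on average: by that measure (under 40% early, over 60% late) it is early; where it lies on the way, in per cent of the stretch, is another measure.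

How high is the climb? The calculation gives a barrier of 15.2 kcal/mol in electronic energy above the complex of the two partners at ωB97M-V/def2-TZVP//B3LYP-D3(BJ)/def2-SVP in the gas phase. Beside it stands a barrier of 10.0 kcal/mol in electronic energy above the complex of the two partners at B3LYP-D3(BJ)/def2-SVP in the gas phase. The blind forecast of 14.0 kcal/mol for the barrier in electronic energy above the complex of the two partners at B3LYP-D3(BJ)/def2-SVP in the gas phase was 4.0 kcal/mol too high.

Do C2-C4 and O6-C7 change together or one after the other? The blind forecast that C2-C4 would change before O6-C7 along the path holds: along the path C2-C4 changes before O6-C7. For these two bonds, C2-C4 is half changed at 22% of the stretch of the path in which the bonds change, and O6-C7 is half changed at 80% of that stretch. On the shape of the path, the blind forecast that the path would run in one stage does not hold: the path runs in two stages through a single transition state, with no minimum between them.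

Now C2-C4 and O6-C7 again: once 50% of the stretch of the path in which the bonds change lies behind, the electronic energy at B3LYP-D3(BJ)/def2-SVP in the gas phase has come to 8.0 kcal/mol above the complex of the two partners; C2-C4 measures 1.64 Å (bond order 0.83), O6-C7 measures 2.65 Å (0.14). The path goes on beyond the point at 50% of that stretch: the energy there is still 36.9 kcal/mol above the minimum at the product end of the path. The computed step comes out at a reaction energy of -28.9 kcal/mol in electronic energy between the minima at the two ends of the path at B3LYP-D3(BJ)/def2-SVP in the gas phase.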